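Look at what is drawn on the board: `[CH:4]#[N+:7][CH2-:2].COC(OC)[C:8]#[C:3]C>>COC(OC)[C:8]1=[C:3](C)[CH2:2][N:7]=[CH:4]1`. In `C[C:3]#[C:8]C(OC)OC` the triple bond C8-C3 carries a methyl group on C3 and a dimethoxymethyl group on C8. Swap that one group and you have `C[C:3]#[C:8]c1ccc(C#N)cc1`, with a 4-cyanophenyl group on C8. The other partner stays `[CH:4]#[N+:7][CH2-:2]`, with N7 between C4 and the methylene end C2. Where does the change sit? Right on a reacting atom: C4-C8 forms at C8, and C2-C3 forms at the other end of the triple bond. The products, such as `COC(OC)C1=C(C)CN=C1`, have a five-membered ring.

What would you expect from these structures alone? The forecaster reasoned that the barrier would hang on how low the empty orbital of the alkyne would sit. It also reasoned that the group on C8 would matter through how well it could take up charge. The aryl ring and its cyano group were expected to lower that orbital and to spread charge from C8. The forecaster thought that the oxygen atoms of the dimethoxymethyl group would act only inductively through one sigma bond. It concluded that the 4-cyanophenyl member would have the lower barrier, and it put a definite figure on the gap.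

Unless something else is named, an energy here is an electronic energy at ωB97M-V/def2-TZVP on geometries from B3LYP-D3(BJ)/def2-SVP in the gas phase, and a barrier is counted from the complex of the two partners. The blind forecast that the 4-cyanophenyl member would have the lower barrier does not hold: the barrier in electronic energy above the complex of the two partners at ωB97M-V/def2-TZVP//B3LYP-D3(BJ)/def2-SVP in the gas phase for the 4-cyanophenyl member, 14.8 kcal/mol, is higher than that for the dimethoxymethyl member, 12.9 kcal/mol. Set side by side, the barrier in electronic energy above the complex of the two partners at ωB97M-V/def2-TZVP//B3LYP-D3(BJ)/def2-SVP in the gas phase of the 4-cyanophenyl member lies 1.9 kcal/mol above that of the dimethoxymethyl member. And the size of that gap? The blind forecast of 4.0 kcal/mol for the gap by which the 4-cyanophenyl member would lie below the other, both barriers taken in electronic energy above the complex of the two partners at ωB97M-V/def2-TZVP//B3LYP-D3(BJ)/def2-SVP in the gas phase, came out 5.9 kcal/mol too large.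

Now turn to the transition state of each member. The varied group sits on C8. The next bond to ask about is C4-C8. C4-C8 at the transition state of the dimethoxymethyl member, 2.40 Å, is shorter than that bond at the transition state of the 4-cyanophenyl member, 2.52 Å. What about the other new bond, at the methyl-bearing carbon? C2-C3 at the transition state of the 4-cyanophenyl member, 2.36 Å, is shorter than that bond at the transition state of the dimethoxymethyl member, 2.54 Å. Now read each member on its own. C4-C8 at the transition state of the dimethoxymethyl member, 2.40 Å, is shorter than C2-C3, 2.54 Å. C2-C3 at the transition state of the 4-cyanophenyl member, 2.36 Å, is shorter than C4-C8, 2.52 Å.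

How far has each bond come? The bond orders are of Wiberg's kind, in the IAO basis, at B3LYP-D3(BJ)/def2-SVP. C2-C3 and C4-C8 are about equally far along at the transition state of the dimethoxymethyl member. Across the pair, the two members are about the same in the share of its change in bond order that C4-C8 has made and the share of its change in bond order that C2-C3 has made, all at the transition state. And where do the two saddle points sit along the path? The transition state is early in both members. Where does each step end? The reaction energy in electronic energy between the minima at the two ends of the path at ωB97M-V/def2-TZVP//B3LYP-D3(BJ)/def2-SVP in the gas phase for the dimethoxymethyl member, -92.4 kcal/mol, is lower than that for the 4-cyanophenyl member, -89.0 kcal/mol.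

Does the C2-C3 distance at the transition state go along with the barrier here?

In this pair the lower barrier in electronic energy above the complex of the two partners at ωB97M-V/def2-TZVP//B3LYP-D3(BJ)/def2-SVP in the gas phase goes with the longer C2-C3 distance at the transition state.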